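I start with what the two paths share. Both begin from the same pair of molecules: `C[N-:7][N+:4]#[C:6]C(F)(F)F` and `C[C:1](C)=[CH2:5]`. In `C[N-:7][N+:4]#[C:6]C(F)(F)F` a methyl group sits on N7, N7 is joined to N4, N4 has a triple bond to C6, and C6 holds the trifluoromethyl group. N7 bears the formal negative charge and N4 the formal positive charge. In `[CH2:5]=[C:1](C)C` C1 carries two methyl groups and C5 is the methylene end of the double bond.

Now the common frame. N7, N4 and C6 stay joined in that sequence. C1 and C5 close the chain into a ring of five atoms. Two bonds form, one at C6 and one at N7. As drawn, C6-N4 drops to a double bond and C1-C5 drops to a single bond. All of that holds for both paths.

The fork is a matter of orientation. Which end of the double bond goes to C6, and which goes to N7? In the substituted carbon at carbon path, C6-C1 and N7-C5 are the new bonds: `C[N-:7][N+:4]#[C:6]C(F)(F)F.C[C:1](C)=[CH2:5]>>C[N:7]1[N:4]=[C:6](C(F)(F)F)[C:1](C)(C)[CH2:5]1`. The product is `C[N:7]1[CH2:5][C:1](C)(C)[C:6](C(F)(F)F)=[N:4]1`. In the substituted carbon at nitrogen path, C6-C5 and N7-C1 are the new bonds: `C[N-:7][N+:4]#[C:6]C(F)(F)F.C[C:1](C)=[CH2:5]>>C[N:7]1[N:4]=[C:6](C(F)(F)F)[CH2:5][C:1]1(C)C`. The product is `CN1N=C(C(F)(F)F)CC1(C)C`. The two products are isomers, and the two methyl groups mark the difference.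

I have three open questions. Where do the new bonds stand at each transition state? How high is each barrier? What sets the two transition states apart?

I take the substituted carbon at carbon path now. The reacting atoms form a ring of five atoms at its transition state. The optimised structure has C6-C1 at 2.36 Å and N7-C5 at 2.42 Å at the transition state of the substituted carbon at carbon path. How far have these bonds come? Bond orders are Wiberg bond orders in the IAO basis, at B3LYP-D3(BJ)/def2-SVP. The two forming bonds have made 23% of their change in bond order on average at the transition state of the substituted carbon at carbon path.

Next comes the substituted carbon at nitrogen path. The reacting atoms again form a ring of five atoms, with the ends of the double bond swapped. Its saddle point has C6-C5 at 2.27 Å and N7-C1 at 2.65 Å at the transition state of the substituted carbon at nitrogen path. The same question applies here. The two forming bonds have made 20% of their change in bond order on average.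

Both geometries are in hand, and I turn to the heights. What follows is electronic energy at ωB97M-V/def2-TZVP on geometries from B3LYP-D3(BJ)/def2-SVP in the gas phase wherever nothing else is named, with each barrier counted from the separated molecules. I set the two barriers side by side. Going from the substituted carbon at nitrogen path to the substituted carbon at carbon path raises the barrier in electronic energy above the separated molecules at ωB97M-V/def2-TZVP//B3LYP-D3(BJ)/def2-SVP in the gas phase by 2.5 kcal/mol, from 6.8 kcal/mol to 9.3 kcal/mol. That settles the question of height. Which path does this gap put in front? The substituted carbon at nitrogen path is favoured over the substituted carbon at carbon path, of the paths computed.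

Now I ask what sets the transition states apart, one question at a time. Do the forming bonds differ in their mean progress? The mean share of their change in bond order that the two forming bonds have made at the transition state of the substituted carbon at nitrogen path, 20%, and that at the transition state of the substituted carbon at carbon path, 23%, are about the same. I note that and move on. Do the two new bonds keep the same balance on each path? Synchronicity is the measure to read here. The synchronicity at the transition state of the substituted carbon at nitrogen path, 0.72, is smaller than that at the transition state of the substituted carbon at carbon path, 0.95. Where does each saddle point stand along its path? The transition state is early in both paths.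

I still have the two products to compare. The reaction energy in electronic energy between the separate, relaxed molecules of the two sides at ωB97M-V/def2-TZVP//B3LYP-D3(BJ)/def2-SVP in the gas phase on the substituted carbon at nitrogen path, -74.9 kcal/mol, is lower than that on the substituted carbon at carbon path, -73.0 kcal/mol. One check remains, on the barriers from the geometry calculations. The barrier in electronic energy above the separated molecules at B3LYP-D3(BJ)/def2-SVP in the gas phase on the substituted carbon at nitrogen path, 2.1 kcal/mol, is lower than that on the substituted carbon at carbon path, 3.9 kcal/mol.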